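Question: how many numbers can be quoted as the barrier of this step, and what separates them?

Answer: the bonds to be made stand in the drawn reaction, `[CH2:4]=[N+:8]=[N-:3].CCS[CH:6]=[CH2:7]>>CCS[C@@H:6]1[N:3]=[N:8][CH2:4][CH2:7]1`. C4-C7 forms between the carbon of the diazo compound `[CH2:4]=[N+:8]=[N-:3]` and the terminal carbon of the alkene `[CH2:7]=[CH:6]SCC`. N3-C6 forms between the terminal nitrogen of the diazo compound and C6, the alkene carbon that bears sulfur. C4-N8 drops to a single bond, and C7-C6 drops to a single bond. The product `CCS[C@H:6]1[CH2:7][CH2:4][N:8]=[N:3]1` holds a ring of five atoms, with the ethyl sulfide group on C6 and a double bond between N3 and N8. The step drawn here, read from left to right, is a 1,3-dipolar cycloaddition of a diazo compound to an alkene.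

How high is the saddle point between these two ends? From where is its height counted? Does the figure move when the level or the medium changes?

Here the level is ωB97M-V/def2-TZVP//B3LYP-D3(BJ)/def2-SVP in the gas phase, energies are told in electronic energy and a barrier is measured from the separated molecules, save where something else is named. The step has a 16.1 kcal/mol barrier in electronic energy above the separated molecules at ωB97M-V/def2-TZVP//B3LYP-D3(BJ)/def2-SVP in the gas phase.

The two partners also meet in a complex, the minimum at the reactant end of the path, and that minimum is a second zero. The same saddle point then carries a 19.8 kcal/mol barrier in electronic energy above the complex of the two partners at ωB97M-V/def2-TZVP//B3LYP-D3(BJ)/def2-SVP in the gas phase. The gap between these two zeros can also be read at the level of the geometry. Counted from the complex of the two partners the barrier in electronic energy at B3LYP-D3(BJ)/def2-SVP in the gas phase is 5.8 kcal/mol higher than counted from the separated molecules. One caution: in a basis of this size each partner borrows the other's basis functions once the two are close, which lowers the complex and the transition state by a few kcal/mol against the separated molecules (basis-set superposition).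

The level of theory comes next, with the geometries held fixed. On the geometries optimised at B3LYP-D3(BJ)/def2-SVP, the saddle point's and those of the minima on both sides, the barrier in electronic energy above the separated molecules in the gas phase comes to 12.1 kcal/mol at B3LYP-D3(BJ)/def2-SVP, 13.0 kcal/mol at M06-2X/6-31G(d), 12.8 kcal/mol at PBE0-D3(BJ)/def2-TZVP, 15.7 kcal/mol at ωB97X-D/6-311+G(d,p) and 16.1 kcal/mol at ωB97M-V/def2-TZVP. Against the level of the geometry, going from B3LYP-D3(BJ)/def2-SVP to M06-2X/6-31G(d)//B3LYP-D3(BJ)/def2-SVP, in electronic energy in the gas phase, moves the barrier, counted from the separated molecules, by 0.9 kcal/mol: the two values count as about the same. Next, going from B3LYP-D3(BJ)/def2-SVP to PBE0-D3(BJ)/def2-TZVP//B3LYP-D3(BJ)/def2-SVP, in electronic energy in the gas phase, moves the barrier, counted from the separated molecules, by 0.7 kcal/mol: the two values count as about the same. Last in this row, going from B3LYP-D3(BJ)/def2-SVP to ωB97X-D/6-311+G(d,p)//B3LYP-D3(BJ)/def2-SVP, in electronic energy in the gas phase, raises the barrier, counted from the separated molecules, by 3.6 kcal/mol.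

The medium comes last, through four continuum models of two solvents. For the first solvent, the barrier, counted from the separated molecules, moves by 0.9 kcal/mol on the way from the gas phase into a conductor-like polarizable continuum model of acetonitrile, at B3LYP-D3(BJ)/def2-SVP, in electronic energy: the two values count as about the same. Beside it, the barrier, counted from the separated molecules, moves by 0.5 kcal/mol on the way from the gas phase into the SMD (solvation model based on density) continuum model of acetonitrile, at B3LYP-D3(BJ)/def2-SVP, in electronic energy: the two values count as about the same. For the second solvent, the barrier, counted from the separated molecules, moves by 0.5 kcal/mol on the way from the gas phase into a conductor-like polarizable continuum model of toluene, at B3LYP-D3(BJ)/def2-SVP, in electronic energy: the two values count as about the same. Beside it, the barrier, counted from the separated molecules, moves by 0.8 kcal/mol on the way from the gas phase into the SMD (solvation model based on density) continuum model of toluene, at B3LYP-D3(BJ)/def2-SVP, in electronic energy: the two values count as about the same.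

Where does the step lead? The step has a reaction energy of -35.2 kcal/mol in electronic energy between the minima at the two ends of the path at ωB97M-V/def2-TZVP//B3LYP-D3(BJ)/def2-SVP in the gas phase. The same path has a reaction energy of -27.9 kcal/mol in electronic energy between the minima at the two ends of the path at B3LYP-D3(BJ)/def2-SVP in the gas phase.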